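In `C1CO[B:9]([CH2:7][CH:6]=[CH2:3])O1.C[CH:8]=[O:1]>>C[C@@H:8]([CH2:3][CH:6]=[CH2:7])[O:1][B:9]1OCCO1`, the left side holds two molecules. In the first, boron B9 sits in a five-membered ring with two oxygen atoms, and those oxygens are linked through a two-carbon bridge. Outside that ring, B9 carries an allyl chain: the methylene carbon C7 is bonded to boron, C6 stands next to it, and C3 is the terminal methylene carbon, double-bonded to C6. In the second molecule, the carbonyl carbon C8 bears a methyl group and a hydrogen, and its double bond runs to O1.

The step drawn here, read from left to right, is an allylboration of an aldehyde.

Two new bonds are drawn, and each joins an atom of one molecule to an atom of the other. C3-C8 forms, so the chain attaches to the aldehyde carbon through its terminal carbon. B9-O1 forms, so boron takes up the carbonyl oxygen. C7-B9 breaks, and the chain leaves boron. Within the chain, C3-C6 drops to a single bond and C6-C7 rises to a double bond. O1-C8 drops to a single bond. At the saddle point, the reacting atoms C3, C6, C7, B9, O1 and C8 form a ring of six atoms in a boat shape.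

In the product, C8 is a stereocentre drawn with one defined configuration, bearing the methyl group, its hydrogen, O1 and C3. B9 keeps its five-membered ring and bears O1 in place of C7, and C7 is now the terminal methylene carbon of the chain.

The geometries come from B3LYP-D3(BJ)/def2-SVP; the barriers, electronic energies in the gas phase, count from the separated molecules. 9.0 kcal/mol at M06-2X/def2-TZVP, 11.7 kcal/mol at ωB97M-V/def2-TZVP: this step's barrier moves by +2.7 kcal/mol between the two. That move has a median of +2.2 kcal/mol in its class (56 steps computed alike) and runs from +1.6 kcal/mol to +3.0 kcal/mol in eight of ten: this step lies inside that span. What to allow for on a next step of this class computed alike: 0.8 kcal/mol around the barrier at M06-2X/def2-TZVP with the class's median added, as in eight of ten or more of these steps. Tried on this step: 11.2 kcal/mol expected, 11.7 kcal/mol found at ωB97M-V/def2-TZVP: off by 0.5 kcal/mol, inside the allowance.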